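The forecaster reasoned that two ester groups on one diazo carbon would make the dipole electron-poor and sluggish. Before that thought can be weighed, the drawing has to be read with care: `COC(=O)[C:7](C(=O)OC)=[N+:1]=[N-:9].COC(=O)C[C:3]#[CH:8]>>COC(=O)C[C:3]1=[CH:8][C:7](C(=O)OC)(C(=O)OC)[N:1]=[N:9]1`.

As drawn, from left to right, this step is a 1,3-dipolar cycloaddition of a diazo compound to an alkyne.

Partner A is `COC(=O)[C:7](=[N+:1]=[N-:9])C(=O)OC`, which bears N1, C7 and N9, and partner B is `[CH:8]#[C:3]CC(=O)OC`, which bears C3 and C8. C7 carries the two ester groups and is bonded to N1, and N9 is the terminal nitrogen. In the alkyne, C8 carries the hydrogen, and C3 carries the methylene group with its ester. Two bonds form, C7-C8 and N9-C3. C7-N1 drops to a single bond, and the triple bond C8-C3 becomes a double bond. The product holds a five-membered ring of C3, C8, C7, N1 and N9.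

What has to be known about this step? Three things: how high the barrier stands above the complex of the two partners, how long the two forming bonds are at the transition state, and how far along the path that state lies.

The forecaster judged partner B unactivated because its ester sat one saturated carbon away from the triple bond. It concluded that partner B would offer the dipole little electronic help, and it inferred its figure for the barrier from these two points. The forecaster pictured the filled alkyne orbital feeding the empty orbital of the dipole. It reasoned that this empty orbital would have its largest coefficient on C7, which is probably mistaken, since the electrophilic end of such a diazo compound is the terminal nitrogen, N9. The forecaster argued that C8 would be the better donating end, so C7-C8 should lead and N9-C3 should lag. The forecaster judged that the transition state would be central because the reaction should be exothermic and both bonds should be long at that point.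

Each of these items now needs its number. Is there a transition state to measure at all? The calculation locates one with a single imaginary frequency of 489i cm-1. In it the reacting atoms form a ring of five atoms.

How long is C7-C8 at this point, and what does it have to reach? The ring closes with a C7-C8 distance of 1.50 Å at the product end of the path, and the saddle point has a C7-C8 distance of 2.17 Å at the transition state. The forecast of 2.20 Å for C7-C8 was 0.03 Å too long, which counts as a hit.

The same two questions go to the other new bond. The finished ring has an N9-C3 distance of 1.44 Å at the product end of the path, and the saddle point has an N9-C3 distance of 2.18 Å at the transition state. The forecast of 2.45 Å for N9-C3 was 0.27 Å too long.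

Distances tell where the atoms are. The next thing to ask is how much bond they carry, and here by bond order is meant the Wiberg bond order in the IAO basis, at B3LYP-D3(BJ)/def2-SVP. The bond order of C7-C8 at the transition state, 0.33, and that of N9-C3, 0.32, are about the same. C7-C8 has made 33% of its change in bond order at the transition state, and N9-C3 has made 30% of its change in bond order. Among the bonds already in place, the same structure has a C7-N1 bond order of 1.18, a C8-C3 bond order of 2.47 and an N1-N9 bond order of 2.30. What of the path as a whole? Along the path the bonds change in one stage, with a synchronicity of 0.96 at the transition state. On average the two forming bonds stand at 32% of their change in bond order at the transition state. The blind forecast that the transition state would be central does not hold: this is an early transition state.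

That leaves the energy, and a sceptic wants the terms of the count settled before any figure: unless something else is named, barriers are counted from the complex of the two partners and given in enthalpy, in the gas phase, at ωB97M-V/def2-TZVP//B3LYP-D3(BJ)/def2-SVP. How far apart do the frontier orbitals of the partners stand? The gap from the HOMO of partner A to the LUMO of partner B at B3LYP-D3(BJ)/def2-SVP, 7.2 eV, is larger than the gap from the HOMO of partner B to the LUMO of partner A at B3LYP-D3(BJ)/def2-SVP, 5.0 eV. What does it cost to bring the two molecules into the shape of the saddle point? The electronic distortion energy of partner B at B3LYP-D3(BJ)/def2-SVP in the gas phase, 10.7 kcal/mol, is smaller than that of partner A, 26.8 kcal/mol. Set against that cost stands an electronic interaction energy of -22.2 kcal/mol between the two distorted partners at the transition state at B3LYP-D3(BJ)/def2-SVP in the gas phase. And what does the whole step deliver once the ring is closed? The calculation reports a reaction energy of -32.7 kcal/mol between the minima at the two ends of the path, in enthalpy at ωB97M-V/def2-TZVP//B3LYP-D3(BJ)/def2-SVP in the gas phase.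

Only the height of the climb remains open. One way of counting gives a 15.2 kcal/mol barrier above the separated molecules, in electronic energy at B3LYP-D3(BJ)/def2-SVP in the gas phase. The count that the question asked for comes to a 28.1 kcal/mol barrier above the complex of the two partners, in enthalpy at ωB97M-V/def2-TZVP//B3LYP-D3(BJ)/def2-SVP in the gas phase. The blind forecast of 24.0 kcal/mol for the barrier in enthalpy above the complex of the two partners at ωB97M-V/def2-TZVP//B3LYP-D3(BJ)/def2-SVP in the gas phase was 4.1 kcal/mol too low.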